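Which bonds have to be made in `COc1ccc([C:1]#[N+:6][S-:3])cc1.C[C:8]#[C:2]Br>>COc1ccc(-[c:1]2[n:6][s:3][c:8](C)[c:2]2Br)cc1`, and what barrier does the calculation give for this step?

As drawn, from left to right, this step is a 1,3-dipolar cycloaddition of a nitrile sulfide to an alkyne. C1-C2 and S3-C8 are the two bonds to make, and no bond breaks outright. C1-N6 and C2-C8 are each drawn as a triple bond on the left and as a bond of the new ring on the right.

Take the nitrile sulfide. It is a chain of three atoms, C1, N6 and S3, with a triple bond drawn between C1 and N6 and a single bond between N6 and S3. N6 carries the formal positive charge and S3 the formal negative charge. C1 holds a benzene ring, and that ring has a methoxy group para to C1. S3 is the end atom of the chain and has no further substituent.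

Now the alkyne. C8 and C2 are its two triple-bonded carbons. C8 carries a methyl group and C2 carries a bromine atom. Each end of the chain gets one of these carbons as a partner: C1 bonds to C2, the carbon with the bromine atom, and S3 bonds to C8, the carbon with the methyl group.

The product has a new five-membered ring of C1, N6, S3, C8 and C2. In it C1 bears the methoxy-substituted benzene ring, C2 the bromine atom and C8 the methyl group.

On geometries from B3LYP-D3(BJ)/def2-SVP throughout: electronic energies in the gas phase, with barriers from the separated molecules. At B3LYP-D3(BJ)/def2-SVP this step's barrier is 9.2 kcal/mol, at ωB97M-V/def2-TZVP 12.9 kcal/mol: a move by +3.7 kcal/mol. That move has a median of +3.9 kcal/mol in its class (298 steps computed alike) and runs from +3.2 kcal/mol to +5.3 kcal/mol in eight of ten: this step lies inside that span. The barrier at B3LYP-D3(BJ)/def2-SVP with the class's median added came within 1.4 kcal/mol of the barrier at ωB97M-V/def2-TZVP in eight of ten or more of these steps: allow for as much on a next step of the class. This step's own sum, 13.1 kcal/mol, misses its barrier at ωB97M-V/def2-TZVP by 0.2 kcal/mol: within the allowance.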